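On seeing `C=C[N:3]=[N+:9]=[N-:6].C[C:4]#[C:1]C1CCC1>>C=C[n:3]1[n:9][n:6][c:1](C2CCC2)[c:4]1C` the forecaster thought that this step would be slow. As drawn, from left to right, this step is a 1,3-dipolar cycloaddition of an azide to an alkyne. Partner A is `C=C[N:3]=[N+:9]=[N-:6]`, which bears N3, N6 and N9, and partner B is `C[C:4]#[C:1]C1CCC1`, which bears C1 and C4.

Let us stay with the drawing for a moment. N3 carries the vinyl group, C4 carries the methyl group, and C1 carries the cyclobutyl ring. N9 is the central nitrogen, joined to both N3 and N6. Two bonds form, N3-C4 and N6-C1, and no bond breaks as drawn. The product is drawn with a five-membered ring that holds three nitrogens and two carbons.

Now we follow the forecaster through its reasoning. The forecaster judged partner A a conjugated and somewhat electron-poor dipole. It thought partner B an unactivated internal alkyne. The forecaster reasoned that this pair would face a barrier typical of an unactivated thermal step. It guessed a figure for that barrier above the complex of the two partners.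

The forecaster then turned to the two new bonds. It mistook N6 for the more nucleophilic end of partner A, though in an azide that end is the substituted nitrogen, here N3. It argued that C1 should be slightly better at stabilising developing charge. It expected N6-C1 to be somewhat more advanced, and it expected N3-C4 to trail a little. The forecaster guessed a length for each of them. Both bonds should still be short of formation at the saddle point, and partner B should be only partly bent. A loss of conjugation would be offset by a strongly exothermic ring closure. It concluded that the transition state would be central.

Let us leave that on the board and open the calculation. It locates a saddle point with a single imaginary frequency of 354i cm-1. We begin the geometry with N3-C4 at 2.26 Å at the transition state. The forecast of 2.30 Å for N3-C4 is 0.04 Å longer than the calculated value and counts as a hit. On the other side of the new ring we write N6-C1 at 2.13 Å. The forecast of 2.20 Å for N6-C1 is 0.07 Å longer than the calculated value and counts as a hit. For scale, we put beside these two N3-C4 at 1.37 Å at the product end of the path and N6-C1 at 1.37 Å.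

We need one convention for the next set of numbers: by bond order is meant the Wiberg bond order in the IAO basis, by charge the IAO charge, at B3LYP-D3(BJ)/def2-SVP. The two new bonds appear as N3-C4 with a bond order of 0.24 at the transition state and N6-C1 with a bond order of 0.31. Next to them we note N9-N6 with a bond order of 2.10 and C4-C1 with a bond order of 2.45. Now we can ask how far each new bond has come. N3-C4 has made 20% of its change in bond order, and N6-C1 has made 24% of its change in bond order. On average the two forming bonds stand at 22% of their change in bond order. The blind forecast that the transition state would be central does not hold: the saddle point is early. Along the path the bonds change in one stage.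

Energies come next. Unless something else is named, barriers are counted from the complex of the two partners and given in electronic energy, in the gas phase, at ωB97X-D/def2-TZVP//B3LYP-D3(BJ)/def2-SVP. Let us begin with the frontier orbitals. Partner A offers the HOMO of partner A at -6.6 eV at B3LYP-D3(BJ)/def2-SVP and the LUMO of partner A at -1.1 eV at B3LYP-D3(BJ)/def2-SVP. Partner B offers the HOMO of partner B at -6.7 eV at B3LYP-D3(BJ)/def2-SVP and the LUMO of partner B at 1.2 eV at B3LYP-D3(BJ)/def2-SVP. The gap from the HOMO of partner B to the LUMO of partner A at B3LYP-D3(BJ)/def2-SVP, 5.6 eV, is smaller than the gap from the HOMO of partner A to the LUMO of partner B at B3LYP-D3(BJ)/def2-SVP, 7.9 eV. We can set the flow of charge right beside those gaps: partner B has given up 0.09 e of charge at the transition state, and partner A has taken up 0.09 e of charge at the transition state.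

What does it cost to reshape the two partners, and what comes back from their contact? The 19.8 kcal/mol of electronic energy to distort partner A, the 9.1 kcal/mol of electronic energy to distort partner B and the electronic interaction energy of -14.2 kcal/mol between them add up to the barrier of 14.7 kcal/mol in electronic energy above the separated molecules at B3LYP-D3(BJ)/def2-SVP in the gas phase.

Two energies remain on our list. Across the whole step we write a reaction energy of -65.6 kcal/mol in electronic energy between the minima at the two ends of the path at ωB97X-D/def2-TZVP//B3LYP-D3(BJ)/def2-SVP in the gas phase. The climb itself stands at a 27.3 kcal/mol barrier in electronic energy above the complex of the two partners at ωB97X-D/def2-TZVP//B3LYP-D3(BJ)/def2-SVP in the gas phase. The blind forecast of 27.5 kcal/mol for the barrier in electronic energy above the complex of the two partners at ωB97X-D/def2-TZVP//B3LYP-D3(BJ)/def2-SVP in the gas phase lies 0.2 kcal/mol over the calculated value and counts as a hit.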